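What do the drawn structures alone tell? The amino member is `C[CH2:7][C:1](=O)/[CH:6]=[CH:5]/N` and gives `C[CH2:7][C@@H:5](N)[CH:6]=[C:1]=O`; the methyl member is `C/[CH:5]=[CH:6]/[C:1](=O)[CH2:7]C` and gives `C[C@@H:5]([CH:6]=[C:1]=O)[CH2:7]C`. In each reactant the methylene carbon C7 of an ethyl group is bonded to the carbonyl carbon C1. C1 is bonded to C6, and C6 is doubly bonded to C5. In each product C7 sits on C5. Between the two pictures C7-C5 forms and C7-C1 breaks. The four reacting atoms C1, C6, C5 and C7 make up a ring of four at the saddle point. The one group that varies stands on C5 itself, the atom that receives a new bond: an amino group in one case, a methyl group in the other.

What would one guess without a number? The forecaster reasoned that the amino group, conjugated with the carbonyl group, would stabilise the reactant. It thought that this alone should raise the amino barrier. The forecaster pictured a transition state in which C5 would carry positive charge, and it reasoned that the nitrogen lone pair could feed that charge as a methyl group could not. It judged that this help at the transition state should outweigh the stabilisation of the reactant. The forecaster expected the amino member to have the lower barrier by a moderate margin.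

Before any energy can be weighed, its convention has to be known: the level is B3LYP-D3/TZVP in the gas phase and the energies are given in electronic energy, unless something else is named; a barrier is counted from the reactant as the data set optimised it on its own. The energies are the RGD1 data set's own, at B3LYP-D3/TZVP; the set assigned each saddle point to its reaction with a trained classifier and reports no path followed from any of them at a DFT level; bond orders and charges are ours, at B3LYP-D3(BJ)/def2-SVP on the data set's geometries.

Which member has the easier climb? On that question, the blind forecast that the amino member would have the lower barrier holds: the barrier in electronic energy at B3LYP-D3/TZVP in the gas phase (above the reactant as the data set optimised it on its own) for the amino member, 73.1 kcal/mol, is lower than that for the methyl member, 84.9 kcal/mol. How wide is the gap? The calculation gives it directly: the barrier in electronic energy at B3LYP-D3/TZVP in the gas phase (above the reactant as the data set optimised it on its own) of the amino member lies 11.8 kcal/mol below that of the methyl member. On the size of the gap, the blind forecast of 4.0 kcal/mol for the gap by which the amino member would lie below the other, both barriers taken in electronic energy at B3LYP-D3/TZVP in the gas phase (above the reactant as the data set optimised it on its own), came out 7.8 kcal/mol too small.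

What does each saddle point look like? A word on terms is needed: by bond order is meant the Wiberg bond order in the IAO basis, by charge the IAO charge, at B3LYP-D3(BJ)/def2-SVP on the data set's geometries. The varied group stands on C5. What charge sits there? According to the calculation, the charge on C5 at the transition state of the methyl member, 0.03 e, is more negative than that at the transition state of the amino member, 0.12 e. And on the migrating carbon? The calculation puts -0.39 e on C7 at the transition state of the amino member and -0.37 e on C7 at the transition state of the methyl member. Where along the change in bonding does the saddle point sit? The calculation finds that the transition state is central in both members. For the remaining descriptors, the two members are about the same in the mean share of their change in bond order that the two forming and breaking bonds have made, the charge on C1 and the synchronicity, all at the transition state.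

What is left to ask is how the two sides of the step compare in energy: the reaction energy in electronic energy at B3LYP-D3/TZVP in the gas phase (between the molecules of the two sides, each as the data set optimised it on its own) for the methyl member, 7.6 kcal/mol, is lower than that for the amino member, 17.6 kcal/mol.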